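All the forecaster could see was the drawn reaction, the list of bonds that change, the level and the medium; it saw no number of the calculation. The reaction as drawn is `COC[C@:6]1(F)[CH:5]=[CH:8][C:1]1=O>>COC/[C:6](F)=[CH:5]/[CH:8]=[C:1]=O`. As drawn, from left to right, this step is an electrocyclic ring opening of a cyclobutenone to a vinylketene. The reactant has a ring of four carbons. C1 carries the carbonyl oxygen, and C6 carries fluorine and the methoxymethyl group. C5 and C8 each carry one hydrogen. C1-C6 breaks, and the ring opens to a chain. C8-C5 drops to a single bond. C5-C6 rises to a double bond, and so does C1-C8. Oxygen stays on C1 on both sides of the arrow, and both groups stay on C6.

The forecaster inferred from the product geometry that the fluorine would turn inward toward the ketene end. It reasoned that the lone pairs of fluorine would interact badly with the breaking bond. The forecaster argued that the methoxymethyl group would go outward without trouble. The forecaster thought the ketene carbon would soften the fluorine penalty only in part. The forecaster judged that this path would cost more than the outward one, and it reasoned that the barrier should carry that extra cost on top of an already demanding opening. The forecaster expected the breaking bond at the transition state to be stretched to the point where the ring had lost its sigma bonding. The forecaster pictured the pi system as still short of spreading over the whole chain at that point. It reasoned that the inward fluorine would burden the transition state, and it judged that the saddle point should be central.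

Energy is the first thing to settle. Energies are given in electronic energy with zero-point energy at PBE0-D3(BJ)/def2-SVP//B3LYP-D3(BJ)/def2-SVP in the gas phase, unless something else is named, and a barrier is counted from the minimum at the reactant end of the path. For the ring opening the calculation gives a barrier in electronic energy with zero-point energy above the minimum at the reactant end of the path at PBE0-D3(BJ)/def2-SVP//B3LYP-D3(BJ)/def2-SVP in the gas phase that comes to 32.6 kcal/mol. The blind forecast of 34.0 kcal/mol for the barrier in electronic energy with zero-point energy above the minimum at the reactant end of the path at PBE0-D3(BJ)/def2-SVP//B3LYP-D3(BJ)/def2-SVP in the gas phase lies 1.4 kcal/mol over the calculated value and counts as a hit. The calculation also has a -5.6 kcal/mol reaction energy in electronic energy with zero-point energy between the minima at the two ends of the path at PBE0-D3(BJ)/def2-SVP//B3LYP-D3(BJ)/def2-SVP in the gas phase. The path runs in one stage.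

Now to the geometry of the bond that breaks. The ring holds C1-C6 measuring 1.57 Å at the reactant end of the path, and the transition state has C1-C6 measuring 2.11 Å at the transition state. The forecast of 2.12 Å for C1-C6 is 0.01 Å longer than the calculated value and counts as a hit.

The bonding comes next. Charges are IAO charges and bond orders are Wiberg bond orders in the IAO basis, at B3LYP-D3(BJ)/def2-SVP. The calculation shows C1-C6 with a bond order of 0.39 at the transition state, and C1-C6 has made 59% of its change in bond order. The other three bonds of the chain show C1-C8 with a bond order of 1.35, C5-C6 with a bond order of 1.30 and C8-C5 with a bond order of 1.42. On the position of the saddle point along the path, the blind forecast that the transition state would be central holds: the saddle point is central.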